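`C[C:5](=[O:7])[CH2:8][B:3](c1ccncc1)c1ccncc1`

Two pyridyl rings, each attached through the ring carbon opposite its nitrogen, sit on boron B3, a methylene group C8 links B3 to the carbonyl carbon C5, and a methyl group sits on C5 in the reaction drawn as `C[C:5](=[O:7])[CH2:8][B:3](c1ccncc1)c1ccncc1>>C[C:5]([O:7][B:3](c1ccncc1)c1ccncc1)=[CH2:8]`. As drawn, from left to right, this step is a 1,3-shift of boron from carbon to oxygen in an alpha-boryl ketone.

The reactant is a single neutral molecule with no formal charge on any atom. B3 is three-coordinate, bonded to C8 and to one carbon of each pyridyl ring. C8 bears two hydrogens and has two further neighbours, B3 and C5. C5 is bonded to the methyl carbon, to C8 and, by a double bond, to O7. O7 is a terminal oxygen with no other partner. B3 and O7 are not bonded in the reactant, and C8 and C5 lie between them along the chain. The two pyridyl nitrogens are bonded to none of the labelled atoms.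

Four bonds change in this step. B3-C8 breaks and B3-O7 forms. C8-C5 rises to a double bond, and C5-O7 drops to a single bond. The product `[CH2:8]=[C:5](C)[O:7][B:3](c1ccncc1)c1ccncc1` is an isomer of the reactant. New in it are a terminal carbon-carbon double bond, with C8 now a methylene end bearing its two hydrogens, and a boron-oxygen link: O7 now bridges C5 and B3, and B3 bears O7 and the two pyridyl rings. C5 keeps its methyl group.

Barriers from the reactant at its lowest located minimum, in electronic energy, in the gas phase, on geometries optimised at B3LYP-D3(BJ)/def2-SVP. This step's barrier is 5.6 kcal/mol at M06-2X/def2-TZVP and 5.8 kcal/mol at ωB97M-V/def2-TZVP: it moves by +0.2 kcal/mol. Among the 50 steps of its class computed alike the median move is +0.5 kcal/mol; between +0.1 kcal/mol and +1.0 kcal/mol lie eight of ten: this step lies inside that span. Between M06-2X/def2-TZVP and ωB97M-V/def2-TZVP the class's median move is small, +0.5 kcal/mol: on a next step of this class computed alike it is the allowance that counts: 0.5 kcal/mol around the barrier at M06-2X/def2-TZVP with the median added, as in eight of ten or more of these steps. For this step the sum is 6.1 kcal/mol and the barrier at ωB97M-V/def2-TZVP 5.8 kcal/mol: 0.3 kcal/mol apart, within the allowance; taken as it is, the barrier at M06-2X/def2-TZVP misses that at ωB97M-V/def2-TZVP by 0.2 kcal/mol; this step is itself among the 50 steps counted.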